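I am looking at the step `[H]/N=[C:2]1\C[CH2:5][C:4]1=O>>[H]/N=[CH:2]\C[CH:5]=[C:4]=O`: what happens to the four-membered ring, and how far does the barrier depend on the kind of calculation?

The steps of one class all share one pattern of changing bonds between the same elements; in this step a carbon-hydrogen bond forms, a carbon-carbon bond breaks, a carbon-hydrogen bond breaks and a carbon-carbon single bond becomes a double bond; the members are steps that start from one molecule, taken from two public data sets and computed anew. Of a structure only the changing bonds, and which of them have an atom in common, decide on membership; 10 non-hydrogen atoms is the largest member's size.

Let us start with what sits at the reacting atoms. The reactant is a four-membered carbon ring with an imine on one ring carbon and a ketone on its neighbour. C2 carries the imine nitrogen, and that nitrogen bears one hydrogen. C4 is the carbonyl carbon, bonded directly to C2. C5 is a ring methylene next to C4, bearing H5 and one further hydrogen. The fourth ring atom is an unlabelled methylene that joins C5 to C2.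

Now the changes. The C5-H5 bond breaks and the C2-H5 bond forms, so H5 passes from one ring carbon to another. In the same step the C4-C2 bond breaks, which opens the ring, and the C5-C4 bond rises to a double bond. At the saddle point the reacting atoms C2, C4, C5 and H5 form a ring of four atoms. The product is an open chain: C2 now bears the former H5 beside its imine nitrogen, and C5, with one hydrogen, is double-bonded to C4 in a ketene unit.

On geometries from B3LYP-D3(BJ)/def2-SVP throughout: electronic energies in the gas phase, with barriers from the minimum at the reactant end of the path. From M06-2X/def2-TZVP to ωB97M-V/def2-TZVP this step's barrier goes from 77.3 kcal/mol to 78.6 kcal/mol: by +1.3 kcal/mol. Of its class 309 steps are computed alike: for them that move has a median of +0.2 kcal/mol, and eight of ten lie between -1.6 kcal/mol and +1.3 kcal/mol: this step lies at the upper edge of that span. The class's median move is small, +0.2 kcal/mol, so it is the allowance that counts; the barrier at ωB97M-V/def2-TZVP of a next step computed alike is estimated by its barrier at M06-2X/def2-TZVP with the class's median added, give or take 1.8 kcal/mol: the sum lay that near in eight of ten or more of the steps counted. This step's own barriers, 77.3 kcal/mol at M06-2X/def2-TZVP and 78.6 kcal/mol at ωB97M-V/def2-TZVP, differ by 1.3 kcal/mol; adding the median gives 77.5 kcal/mol and leaves 1.1 kcal/mol: within the allowance. This step is one of the 309 steps counted.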